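How high is the barrier of the step `COC(=O)CC[S:5]C.C=CC[CH2:4][Br:6]>>C=CC[CH2:4][S@+:5](C)CCC(=O)OC.[Br-:6]`, how long are S5-C4 and C4-Br6 at its transition state, and what kind of transition state is it?

The forecaster pictured S5 attacking C4 from the side opposite Br6. The step drawn here, read from left to right, is a bimolecular alkylation of a sulfide by an alkyl halide to a sulfonium salt. Partner A is `COC(=O)CC[S:5]C`, which bears S5, and partner B is `C=CC[CH2:4][Br:6]`, which bears C4 and Br6. S5 carries a methyl group and a two-carbon chain that ends in a methyl ester. C4 is a methylene carbon bonded to Br6 and to a second methylene group, and that second carbon carries the vinyl group. S5-C4 forms and C4-Br6 breaks. On the right of the arrow S5 bears a positive charge in `C=CCC[S@+](C)CCC(=O)OC`, and the bromine stands alone as the anion `[Br-]`.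

The forecaster judged the ester too remote to change the availability of the sulfur lone pair. It reasoned that C4 would gain no conjugative help from the vinyl group. From these structures one would expect a barrier typical of a plain sulfide and a primary alkyl bromide in a polar medium. The forecaster reasoned that two large atoms would keep both partial bonds long at the transition state. The carbon-bromine bond should be clearly stretched from its normal length, while the forming carbon-sulfur bond should still stand well beyond its final length. The forecaster assumed that the ionic products would lie above the neutral reactants in energy. It concluded that the transition state would be late.

Now the geometry. For scale, the calculation has C4-Br6 measuring 1.99 Å at the reactant end of the path and S5-C4 measuring 1.85 Å at the product end of the path. The bond that breaks comes out with C4-Br6 measuring 2.52 Å at the transition state. The forecast of 2.42 Å for C4-Br6 was 0.10 Å too short, which counts as a hit. The optimised structure has S5-C4 measuring 2.55 Å; the forecast of 2.50 Å for S5-C4 was 0.05 Å too short, which counts as a hit. The three reacting atoms make an angle S5-C4-Br6 of 162° at the transition state.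

What kind of transition state is this? Along the path the bonds change in one stage. To follow the bonds along the path, note that charges are IAO charges and bond orders are Wiberg bond orders in the IAO basis, at B3LYP-D3(BJ)/ma-def2-SVP (with p functions on hydrogen). The structure has S5-C4 with a bond order of 0.35 at the transition state and C4-Br6 with a bond order of 0.47. S5-C4 has made 36% of its change in bond order, and C4-Br6 has made 52% of its change in bond order. On average the two forming and breaking bonds stand at 44% of their change in bond order, with a synchronicity of 0.82 at the transition state. The blind forecast that the transition state would be late does not hold: the transition state is central.

The charges come next, each atom taken from the reactant side to the saddle point. S5 carries a charge of 0.03 e on S5 at the reactant end of the path and then a charge of 0.24 e on S5 at the transition state. C4 carries a charge of -0.23 e on C4 at the reactant end of the path and then a charge of -0.12 e on C4 at the transition state. Br6 carries a charge of -0.15 e on Br6 at the reactant end of the path and then a charge of -0.63 e on Br6 at the transition state. Between the molecules, partner A has given up 0.29 e of charge at the transition state, and partner B has taken up 0.29 e of charge at the transition state.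

The frontier orbitals of the two molecules are the other part of this question: partner A has the HOMO of partner A at -6.3 eV at B3LYP-D3(BJ)/ma-def2-SVP (with p functions on hydrogen), and partner B has the LUMO of partner B at -0.6 eV at B3LYP-D3(BJ)/ma-def2-SVP (with p functions on hydrogen). The gap from the HOMO of partner A to the LUMO of partner B at B3LYP-D3(BJ)/ma-def2-SVP (with p functions on hydrogen), 5.8 eV, is smaller than the gap from the HOMO of partner B to the LUMO of partner A at B3LYP-D3(BJ)/ma-def2-SVP (with p functions on hydrogen), 6.9 eV.

Turning to energies, energies are given in enthalpy at ωB97M-V/def2-TZVP//B3LYP-D3(BJ)/ma-def2-SVP (with p functions on hydrogen) in a conductor-like polarizable continuum model of acetonitrile, unless something else is named, and a barrier is counted from the separated molecules; the geometries were optimised in that medium too. The price of bringing the molecules into their shapes at the saddle point falls on them as follows: the electronic distortion energy of partner B at B3LYP-D3(BJ)/ma-def2-SVP (with p functions on hydrogen) in a conductor-like polarizable continuum model of acetonitrile, 22.6 kcal/mol, is larger than that of partner A, 1.0 kcal/mol. Against it stands an electronic interaction energy of -12.9 kcal/mol between the two distorted partners at the transition state at B3LYP-D3(BJ)/ma-def2-SVP (with p functions on hydrogen) in a conductor-like polarizable continuum model of acetonitrile. The 1.0 kcal/mol of electronic energy to distort partner A, the 22.6 kcal/mol of electronic energy to distort partner B and the electronic interaction energy of -12.9 kcal/mol between them add up to the barrier of 10.7 kcal/mol in electronic energy above the separated molecules at B3LYP-D3(BJ)/ma-def2-SVP (with p functions on hydrogen) in a conductor-like polarizable continuum model of acetonitrile. Between the two sides of the step the calculation places a reaction energy of -5.1 kcal/mol in enthalpy between the separate, relaxed molecules of the two sides at ωB97M-V/def2-TZVP//B3LYP-D3(BJ)/ma-def2-SVP (with p functions on hydrogen) in a conductor-like polarizable continuum model of acetonitrile. The forecaster's assumption that the ionic products would lie above the neutral reactants does not hold in enthalpy at this level. The height that the question asks for is a barrier in enthalpy above the separated molecules at ωB97M-V/def2-TZVP//B3LYP-D3(BJ)/ma-def2-SVP (with p functions on hydrogen) in a conductor-like polarizable continuum model of acetonitrile that comes to 18.0 kcal/mol. The blind forecast of 23.0 kcal/mol for the barrier in enthalpy above the separated molecules at ωB97M-V/def2-TZVP//B3LYP-D3(BJ)/ma-def2-SVP (with p functions on hydrogen) in a conductor-like polarizable continuum model of acetonitrile was 5.0 kcal/mol too high.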